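`O=[C:8]1[CH2:4][C@:3](C2CC2)(C(F)(F)F)[O:9]1`

A cyclopropyl group and a trifluoromethyl group sit on C3, the methylene carbon C4 stands next to it, and the carbonyl carbon C8 lies beyond C4 in the reaction `O=[C:8]1[CH2:4][C@:3](C2CC2)(C(F)(F)F)[O:9]1>>O=[C:8]=[O:9].FC(F)(F)[C:3](C1CC1)=[CH2:4]`. The step drawn here, read from left to right, is a loss of carbon dioxide from a beta-lactone ([2+2] cycloreversion to an alkene). The starting molecule, `O=[C:8]1[CH2:4][C@:3](C2CC2)(C(F)(F)F)[O:9]1`, is the lactone, and its lactone ring has four atoms. Inside that ring, C3 is bonded to C4 and to the ring oxygen O9, and C8 links C4 and O9. C8 also carries the exocyclic carbonyl oxygen, which bears no label. C3 is drawn as a stereocentre, and C4 carries two hydrogens. On the product side stand two separate molecules. One is carbon dioxide, `O=[C:8]=[O:9]`, made up of C8, O9 and the carbonyl oxygen of the lactone. The other is the alkene `[CH2:4]=[C:3](C1CC1)C(F)(F)F`, with C4 as its methylene end and C3 as its disubstituted carbon, which is no stereocentre as drawn. The C4-C8 bond breaks, and the C3-O9 bond breaks. C4-C3 rises to a double bond, and O9-C8 rises to a double bond. The energies are electronic, in the gas phase; the geometries come from B3LYP-D3(BJ)/def2-SVP and stay the same at both levels; by reaction energy is meant the difference between the separate, relaxed molecules of the two sides. The reaction energy of this step is -7.6 kcal/mol at B3LYP-D3(BJ)/def2-SVP, -7.3 kcal/mol at ωB97M-V/def2-TZVP: the reaction energy shifts by +0.3 kcal/mol. Over 172 counted steps of this class, shifts run from +0.3 kcal/mol to +1.7 kcal/mol in eight cases of ten, with a median of +1.2 kcal/mol; this step, one of those counted, lies at the lower end of that span. For a further step in this class, the reaction energy at ωB97M-V/def2-TZVP is estimated as the one at B3LYP-D3(BJ)/def2-SVP plus 1.2 kcal/mol, give or take 0.9 kcal/mol, as far as that span reaches from the median; the margin is on the shift between the two levels alone, not on how accurate either level is. For this step the rule yields -7.6 kcal/mol plus 1.2 kcal/mol, that is -6.4 kcal/mol, against -7.3 kcal/mol at ωB97M-V/def2-TZVP, 0.9 kcal/mol away, inside the margin.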